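Both reactions close a four-carbon chain into a four-membered ring. In the methyl member, `C/[C:5]([CH:8]=[CH2:3])=[CH:2]\N`, the chain runs C2, C5, C8, C3. C2 carries an amino group and C3 is an unsubstituted methylene end. The ring closes when the new bond C2-C3 forms, and the product is `C[C:5]1=[CH:8][CH2:3][C@@H:2]1N`. The amino member, `N/[CH:2]=[C:5](\N)[CH:8]=[CH2:3]`, has the same chain and the same amino group on C2, and it gives `N[C@H:2]1[CH2:3][CH:8]=[C:5]1N`. The one position that varies is C5, which bears a methyl group in one case and an amino group in the other. C5 is bonded to C2 and to C8. It takes no part in the new bond itself and stands next to one of the two atoms that do.

What would such a change do to the climb? The forecaster reasoned that a group on C5 acts as a spectator, felt only through conjugation with the chain. It argued that the lone pair of an amino group on C5 would stabilize the open reactant. The forecaster expected this delocalization to weaken as the chain twists toward closure, so the starting point should profit more than the transition state. A methyl group was thought to give the reactant less, and it should therefore forfeit less on the way up. The forecaster also expected some repulsion between the two nitrogen lone pairs, which should keep the gap small. On these arguments the methyl member would close more easily.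

For the energies that come next, the level is ωB97M-V/def2-TZVP//B3LYP-D3(BJ)/def2-SVP in the gas phase and the energies are given in electronic energy, unless something else is named; a barrier is counted from the minimum at the reactant end of the path. As the calculation has it, the barrier in electronic energy above the minimum at the reactant end of the path at ωB97M-V/def2-TZVP//B3LYP-D3(BJ)/def2-SVP in the gas phase of the amino member lies 1.7 kcal/mol below that of the methyl member. On the order of the two members, the blind forecast that the methyl member would have the lower barrier does not hold: the barrier in electronic energy above the minimum at the reactant end of the path at ωB97M-V/def2-TZVP//B3LYP-D3(BJ)/def2-SVP in the gas phase for the methyl member, 35.9 kcal/mol, is higher than that for the amino member, 34.2 kcal/mol. On the size of the difference, the blind forecast of 2.0 kcal/mol for the gap by which the methyl member would lie below the other, both barriers taken in electronic energy above the minimum at the reactant end of the path at ωB97M-V/def2-TZVP//B3LYP-D3(BJ)/def2-SVP in the gas phase, came out 3.7 kcal/mol too large.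

The transition states can then be set side by side, beginning with the bond that closes the ring. For what is said about its progress, by bond order is meant the Wiberg bond order in the IAO basis, at B3LYP-D3(BJ)/def2-SVP. According to the calculation, the two members are about the same in the C2-C3 distance and the share of its change in bond order that C2-C3 has made, all at the transition state. On the position along the path, the transition state is central in both members.

Where the step ends is the remaining quantity available for both members. There the calculation finds that the reaction energy in electronic energy between the minima at the two ends of the path at ωB97M-V/def2-TZVP//B3LYP-D3(BJ)/def2-SVP in the gas phase for the amino member, 4.2 kcal/mol, is lower than that for the methyl member, 8.5 kcal/mol.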